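The forecaster thought of a fast step the moment the two structures came up. The drawing is this: `[CH2:1]=[O+:5][O-:2].CO[C:9]1=[CH:4]CCC1=O>>CO[C@@:9]12C(=O)CC[C@@H:4]1[O:2][O:5][CH2:1]2`. The step drawn here, read from left to right, is a 1,3-dipolar cycloaddition of a carbonyl oxide to an alkene. Partner A is `[CH2:1]=[O+:5][O-:2]`, which bears C1, O2 and O5, and partner B is `CO[C:9]1=[CH:4]CCC1=O`, which bears C4 and C9.

Read the drawing atom by atom. Partner A is a chain of three heavy atoms: C1 is a methylene end, O5 in the middle carries the formal plus charge, and O2 at the far end carries the formal minus charge. Partner B is a five-membered ring holding a ketone and one double bond. The methoxy group stands on C9, the ketone carbon is joined to C9 too, and C4 carries a single hydrogen. The structures call for two new bonds, C1-C9 and O2-C4. C1-O5 drops to a single bond, and C9-C4 drops to a single bond as well. The two oxygens stay joined to each other, so the product keeps a peroxide link inside its new ring. C9 ends up with four heavy neighbours: the methoxy oxygen, the ketone carbon, C4 and C1. The two rings of the product share C9 and C4.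

The forecaster reasoned that a weak peroxide-type pi system would be traded for two strong sigma bonds. It concluded that the electronic barrier should be small. It expected the transition state to sit early, with long forming bonds. Bringing two molecules together and freezing their motions should add a free-energy penalty on top of that. The forecaster reasoned that the carbon-carbon contact would develop the better orbital overlap. It expected C1-C9 to be the shorter of the two forming bonds and O2-C4 to be the longer.

Now the calculation, starting at the saddle point itself. It has a single imaginary frequency of 255i cm-1, and the path runs in one stage. Split up by bond, C1-C9 makes up 41% of the stretching of the two forming bonds in the imaginary mode, and O2-C4 makes up 59% of the stretching of the two forming bonds in the imaginary mode.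

Next come the distances, beginning with the carbon-carbon contact. The optimised structure has C1-C9 measuring 2.45 Å at the transition state. The forecast of 2.20 Å for C1-C9 was 0.25 Å too short. The carbon-oxygen contact is the other distance to read, and the saddle point shows O2-C4 measuring 2.20 Å. The forecast of 2.40 Å for O2-C4 was 0.20 Å too long. The finished molecule has C1-C9 measuring 1.55 Å at the product end of the path and O2-C4 measuring 1.43 Å.

Distances alone leave open how far the bonding has come. By bond order is meant the Wiberg bond order in the IAO basis, by charge the IAO charge, at B3LYP-D3(BJ)/def2-SVP. On that scale the saddle point has C1-C9 with a bond order of 0.18 at the transition state and O2-C4 with a bond order of 0.26. The two drawn double bonds stand at C1-O5 with a bond order of 1.42 and C9-C4 with a bond order of 1.47. Counted as a share of the whole change, C1-C9 stands at 17% of its change in bond order, and O2-C4 stands at 24% of its change in bond order. On average the two forming bonds stand at 21% of their change in bond order. The blind forecast that the transition state would be early holds: this is an early transition state.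

How much charge crosses between the molecules on the way to that point? Partner A has taken up 0.03 e of charge at the transition state, and partner B has given up 0.03 e of charge at the transition state. Two of the reacting atoms can be followed along the path. The starting pair has C4 with a charge of -0.10 e at the reactant end of the path, and the saddle point has C4 with a charge of -0.05 e at the transition state. The oxygen across from it has O2 with a charge of -0.42 e at the reactant end of the path and then O2 with a charge of -0.38 e at the transition state.

Energies come next. What follows is free energy (harmonic, 1 atm) at ωB97M-V/def2-TZVP on geometries from B3LYP-D3(BJ)/def2-SVP in the gas phase wherever nothing else is named, with each barrier counted from the separated molecules. Start with the separate molecules, which have the HOMO of partner A at -6.7 eV at B3LYP-D3(BJ)/def2-SVP and the LUMO of partner A at -2.6 eV at B3LYP-D3(BJ)/def2-SVP on one side. The other side has the HOMO of partner B at -6.3 eV at B3LYP-D3(BJ)/def2-SVP and the LUMO of partner B at -1.3 eV at B3LYP-D3(BJ)/def2-SVP. Across the two molecules, the gap from the HOMO of partner B to the LUMO of partner A at B3LYP-D3(BJ)/def2-SVP, 3.7 eV, is smaller than the gap from the HOMO of partner A to the LUMO of partner B at B3LYP-D3(BJ)/def2-SVP, 5.4 eV.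

Getting ready for the encounter has a price, and the dipole's share is 3.9 kcal/mol of electronic energy to distort partner A into its transition-state shape at B3LYP-D3(BJ)/def2-SVP in the gas phase. The ring's share is 4.2 kcal/mol of electronic energy to distort partner B into its transition-state shape at B3LYP-D3(BJ)/def2-SVP in the gas phase. Once bent into shape, the two molecules attract each other, with an electronic interaction energy of -15.6 kcal/mol between the two distorted partners at the transition state at B3LYP-D3(BJ)/def2-SVP in the gas phase. The whole step, from start to finish, comes to a -45.6 kcal/mol reaction energy in free energy (harmonic, 1 atm) between the separate, relaxed molecules of the two sides at ωB97M-V/def2-TZVP//B3LYP-D3(BJ)/def2-SVP in the gas phase.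

That leaves the height of the pass itself, the question the forecaster began with. With the saddle point and the minima on both sides kept as optimised at B3LYP-D3(BJ)/def2-SVP, the barrier in free energy (harmonic, 1 atm) above the separated molecules in the gas phase comes to 5.8 kcal/mol at B3LYP-D3(BJ)/def2-SVP, 7.8 kcal/mol at M06-2X/6-31G(d), 10.0 kcal/mol at PBE0-D3(BJ)/def2-TZVP, 11.7 kcal/mol at ωB97X-D/6-311+G(d,p) and 10.5 kcal/mol at ωB97M-V/def2-TZVP. The blind forecast of 14.0 kcal/mol for the barrier in free energy (harmonic, 1 atm) above the separated molecules at ωB97M-V/def2-TZVP//B3LYP-D3(BJ)/def2-SVP in the gas phase was 3.5 kcal/mol too high.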